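`C/[N:5]=[N+:2](\C)[N-:3]C(=O)C(F)(F)F.C[C:9](CC#N)=[CH2:6]>>C[N:5]1[N:2](C)[N:3](C(=O)C(F)(F)F)[CH2:6][C@@:9]1(C)CC#N`

`CC(=O)[N-:3]/[N+:2](C)=[N:5]/C.C[C:9](CC#N)=[CH2:6]>>CC(=O)[N:3]1[N:2](C)[N:5](C)[C@@:9](C)(CC#N)[CH2:6]1`

Each of the two reactions drawn here, read from left to right, is a 1,3-dipolar cycloaddition of an azimine to an alkene.

The alkene is the same in both reactions: `[CH2:6]=[C:9](C)CC#N`, a branched nitrile whose double bond runs from the methylene end C6 to C9. C9 also carries a methyl group and a cyanomethyl arm, and the cyano group stays out of the reacting atoms. The azimine's backbone is shared as well: a chain of three nitrogens, N5, N2 and N3. N5 carries a methyl group and is double-bonded to N2. N2 carries a methyl group and the formal positive charge. N3 carries the formal negative charge and an acyl group.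

The drawn bond changes are shared by the trifluoroacetyl member and the acetyl member. N5-C9 forms and N3-C6 forms, so the two ends of the nitrogen chain close onto the two alkene carbons. N5-N2 drops to a single bond, and C9-C6 drops to a single bond. No bond breaks outright.

The one change is the acyl group on N3. The trifluoroacetyl member has a trifluoroacetyl group there, with three fluorines on the carbon beyond the carbonyl; the acetyl member has an acetyl group, with three hydrogens in those places. In both, the carbonyl carbon is bonded directly to N3, an atom that gains a bond, which puts the changed group on a reacting atom.

Each product is a saturated five-membered ring of three nitrogens in a row and two carbons, with no formal charges. C9 ends up carrying four different groups: the methyl group, the cyanomethyl arm, N5 and C6.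

Two barriers that lie 1.0 kcal/mol or less apart count as too close to call; both members' barriers are counted from the separated molecules; both kinds of energy are asked on one set of geometries, optimised at B3LYP-D3(BJ)/def2-SVP, with the harmonic frequencies from there; the numbers compared are barriers at B3LYP-D3(BJ)/def2-SVP in the gas phase; to get the zero-point-corrected energy, the harmonic vibrations' zero-point energy is added to the electronic energy. Each member's transition state is the endo one; the exo paths are not compared here.

In electronic energy one finds a barrier of 4.2 kcal/mol for the trifluoroacetyl member and of 5.7 kcal/mol for the acetyl member; the trifluoroacetyl member's is the lower by 1.5 kcal/mol.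

The trifluoroacetyl member comes to a barrier of 5.9 kcal/mol in the zero-point-corrected energy, the acetyl member to one of 7.4 kcal/mol; between the two lies a gap of 1.5 kcal/mol, the trifluoroacetyl member being the lower.

The trifluoroacetyl member's barrier moves by +1.7 kcal/mol from electronic energy to the zero-point-corrected energy, the acetyl member's by +1.7 kcal/mol: taken as the acetyl member's barrier less the trifluoroacetyl member's, the gap is +1.5 kcal/mol before the change and after, no move to the tenth.

With 189 pairs of 162 reactions of this class counted, 1.7 kcal/mol is the median size of a barrier's move and 0.2 kcal/mol that of a gap's; eight of ten gaps move by 0.4 kcal/mol or less; of the 117 pairs whose gap is called in electronic energy, the order is kept in the zero-point-corrected energy by 112, turned round by none and too close to call for 5; this pair is one of those counted.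

Where a further pair of the class comes in, the gap in electronic energy carries over to the zero-point-corrected energy as it is, within 0.4 kcal/mol in eight cases of ten; a single barrier is another matter: its median move, 1.7 kcal/mol, is at least twice the gap's, 0.2 kcal/mol; the 0.4 kcal/mol comes from the spread of the gaps' moves and holds nothing of the error of the harmonic treatment.

For this pair the gap's move is 0.0 kcal/mol: within the 0.4 kcal/mol of eight in ten; the trifluoroacetyl member has the lower barrier in electronic energy and in the zero-point-corrected energy alike: the order holds.

How often such an estimate holds was counted on some computed cases of the class; for further cases it may hold less often.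

B3LYP-D3(BJ)/def2-SVP puts the electronic barriers too low: on the same geometries ωB97M-V/def2-TZVP gives 13.4 kcal/mol for the trifluoroacetyl member and 13.6 kcal/mol for the acetyl member. By those values the two barriers are too close to rank. With zero-point energy, by the same corrections as above, they become 15.1 kcal/mol for the trifluoroacetyl member and 15.3 kcal/mol for the acetyl member, so there the two barriers are too close to rank.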